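`C1CCC([C:5]2=[CH:8][CH:2]=[CH:4][CH2:3][S:1]2)C1`

In the ring of the reactant, sulfur S1 sits between two carbons. C3 is a saturated methylene, and C5 carries the cyclopentyl group and a double bond to C8. Another double bond joins C2 and C4, and C4 is the neighbour of C3. The step as drawn is `C1CCC([C:5]2=[CH:8][CH:2]=[CH:4][CH2:3][S:1]2)C1>>C1CCC([C:5](=[S:1])/[CH:8]=[CH:2]\[CH:4]=[CH2:3])C1`.

As drawn, from left to right, this step is a six-electron ring opening of a 2H-thiopyran, in which the bond from sulfur to the saturated ring carbon breaks, to an open-chain thiocarbonyl compound with a cis middle double bond.

What must happen to the bonds? S1-C3 breaks. S1-C5 rises to a double bond, C3-C4 rises to a double bond and C2-C8 rises to a double bond. C4-C2 drops to a single bond and C8-C5 drops to a single bond.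

Which end of the path should lie lower? The forecaster reasoned that a carbon-sulfur pi bond was weak compared with the sigma bond lost. The forecaster concluded that the open thioketone should lie clearly above the ring.

What should the saddle point cost? The forecaster reasoned that the barrier had to exceed the reaction energy. The forecaster thought that stretching the polarizable S1-C3 bond would add to that cost. Sulfur's soft orbitals should make the saddle accessible, but the forecaster argued that the uphill reaction would push it late and raise it.

How high is the saddle point, then? An energy needs a convention: the level is ωB97M-V/def2-TZVP//B3LYP-D3(BJ)/def2-SVP in the gas phase, the energies are given in electronic energy and a barrier is counted from the reactant at its lowest located minimum, unless something else is named. The calculation finds a barrier of 33.8 kcal/mol above the reactant at its lowest located minimum, in electronic energy at ωB97M-V/def2-TZVP//B3LYP-D3(BJ)/def2-SVP in the gas phase. The blind forecast of 31.0 kcal/mol for the barrier in electronic energy above the reactant at its lowest located minimum at ωB97M-V/def2-TZVP//B3LYP-D3(BJ)/def2-SVP in the gas phase turned out 2.8 kcal/mol too low.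

What becomes of this number when the molecule vibrates? With zero-point energy included, the step has a barrier of 32.7 kcal/mol above the reactant at its lowest located minimum, in electronic energy with zero-point energy at ωB97M-V/def2-TZVP//B3LYP-D3(BJ)/def2-SVP in the gas phase. Next comes a barrier of 32.6 kcal/mol above the reactant at its lowest located minimum, in enthalpy at ωB97M-V/def2-TZVP//B3LYP-D3(BJ)/def2-SVP in the gas phase. The free energy of activation is the difference in free energy between the saddle point and the reactant minimum, the quantity that enters the rate of the step. In its harmonic form the step shows a barrier of 33.2 kcal/mol above the reactant at its lowest located minimum, in free energy (harmonic, 1 atm) at ωB97M-V/def2-TZVP//B3LYP-D3(BJ)/def2-SVP in the gas phase. With the low modes treated after Grimme and the standard state changed, the step has a barrier of 33.0 kcal/mol above the reactant at its lowest located minimum, in free energy (low modes after Grimme, 1 M) at ωB97M-V/def2-TZVP//B3LYP-D3(BJ)/def2-SVP in the gas phase.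

What if the geometries stay and the method changes? With the saddle point and the minima on both sides kept as optimised at B3LYP-D3(BJ)/def2-SVP, the barrier in electronic energy above the reactant at its lowest located minimum in the gas phase comes to 26.9 kcal/mol at B3LYP-D3(BJ)/def2-SVP, 26.2 kcal/mol at B3LYP/6-31G(d), 26.9 kcal/mol at B3LYP-D3(BJ)/def2-TZVP, 32.7 kcal/mol at ωB97X-D/def2-TZVP and 33.8 kcal/mol at ωB97M-V/def2-TZVP.

Does a continuum around the molecule move the saddle point? Going from the gas phase to the SMD (solvation model based on density) continuum model of acetonitrile at B3LYP-D3(BJ)/def2-SVP, in electronic energy, moves the barrier, counted from the reactant at its lowest located minimum, by 0.2 kcal/mol: the two values count as about the same.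

Where does the step lead? The opening has a reaction energy of 20.6 kcal/mol between the reactant and the product, each at its lowest located minimum, in electronic energy at ωB97M-V/def2-TZVP//B3LYP-D3(BJ)/def2-SVP in the gas phase. The blind forecast of 12.0 kcal/mol for the reaction energy in electronic energy between the reactant and the product, each at its lowest located minimum at ωB97M-V/def2-TZVP//B3LYP-D3(BJ)/def2-SVP in the gas phase turned out 8.6 kcal/mol too low. The path has a reaction energy of 25.5 kcal/mol between the minima at the two ends of the path, in electronic energy at ωB97M-V/def2-TZVP//B3LYP-D3(BJ)/def2-SVP in the gas phase.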